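`C[C@H:6]1C[N:1]1[CH2:3]C#N`

The bonds at stake are H6-H3, C3-H3, C6-H6 and C6-N1, in `C[C@H:6]1C[N:1]1[CH2:3]C#N>>C[C:6]1=[N+:1]([CH-:3]C#N)C1.[H][H]`. A hydrogen-hydrogen bond forms, two carbon-hydrogen bonds break and a carbon-nitrogen single bond becomes a double bond: this step and the other members of its class, steps that start from one molecule, taken from two public data sets and computed anew, share this pattern of bonds. In the steps of one class the same bonds change and the same ones share an atom; the members have at most 7 non-hydrogen atoms.

The starting molecule is a neutral aziridine: a three-membered ring of N1, C6 and an unlabelled methylene carbon. N1 carries three single bonds, two within the ring and one to C3 outside it. C3 is the carbon of a cyanomethyl group and bears H3, a second hydrogen and the cyano group. C6 is a ring carbon and a drawn stereocentre; besides its two ring bonds it bears a methyl group and H6. The two reacting hydrogens sit on two different carbons, each attached to N1, with the chain C3, N1, C6 between them.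

H6-H3 forms, and this new bond makes up the second product, a separate molecule of dihydrogen. C3-H3 breaks and C6-H6 breaks. C6-N1 rises to a double bond inside the ring. In the main product N1 bears a formal positive charge, C3 bears a formal negative charge with one hydrogen on it, and C6 has lost its hydrogen and is a stereocentre no more.

In this class one molecule passes through the saddle point; level, geometries and harmonic frequencies: B3LYP-D3(BJ)/def2-SVP; an ideal gas, 298.15 K, 1 atm; barriers count from the minimum at the reactant end of the path. To reach a free energy of activation the electronic barrier is corrected for zero-point energy, for thermal enthalpy and, through minus the temperature times its change, for entropy. This step's barrier is 74.9 kcal/mol in electronic energy and 69.3 kcal/mol in free energy: a correction of -5.6 kcal/mol. Over 40 counted steps of the class: a median correction of -5.8 kcal/mol, -6.7 kcal/mol to -4.6 kcal/mol for four in five; this step's correction lies inside that range. A margin of 1.2 kcal/mol around the electronic barrier less 5.8 kcal/mol took in at least four in five of these steps: keep it for a further step. 74.9 kcal/mol less 5.8 kcal/mol leaves 69.1 kcal/mol; computed: 69.3 kcal/mol; the gap, 0.2 kcal/mol, lies inside the margin. B3LYP-D3(BJ)/def2-SVP puts this step's electronic barrier too low: on the same geometries ωB97M-V/def2-TZVP gives 85.8 kcal/mol.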